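`CC(=O)N(C)c1ccc([C:1]2=[CH:10][C:2](=[O:4])[C:9](=[O:5])[O:8]2)cc1`

A benzene ring sits on C1 and a hydrogen on C10 in the step as drawn: `CC(=O)N(C)c1ccc([C:1]2=[CH:10][C:2](=[O:4])[C:9](=[O:5])[O:8]2)cc1>>CC(=O)N(C)c1ccc([C:1]([CH:10]=[C:2]=[O:4])=[O:8])cc1.[C-:9]#[O+:5]`. The step drawn here, read from left to right, is a loss of carbon monoxide from a furan-2,3-dione to an alpha-oxoketene.

In the reactant, a five-membered ring of four carbons and one oxygen is joined through a single bond to a benzene ring. Within the oxygen-containing ring, C1 is bonded to O8 and carries the double bond to C10, and C10 holds the ring's one hydrogen. C2 bears O4 as a ketone oxygen, while C9 bears O5 by a double bond and links C2 to O8. C2 and C9 are thus neighbouring carbonyl carbons. Para to C1 on the benzene ring stands a nitrogen that bears a methyl group and an acetyl group. Two bonds break: O8-C9 and C9-C2. These are the two bonds that hold C9 in the ring, and C9 with O5 makes up the small product, `[C-:9]#[O+:5]`, in which C9-O5 is drawn as a triple bond. The other product, `CC(=O)N(C)c1ccc([C:1](=[O:8])[CH:10]=[C:2]=[O:4])cc1`, is an open chain that runs from the benzene ring through C1, C10 and C2 to O4. In this chain, O8-C1 rises to a double bond, which makes C1 a ketone carbon attached to the benzene ring. C10-C1 drops to a single bond, and C2-C10 rises to a double bond. C2 stands between C10 and O4 with a double bond to each.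

One set of geometries, optimised at B3LYP-D3(BJ)/def2-SVP, serves both levels; by reaction energy is meant the difference between the separate, relaxed molecules of the two sides; the comparison is of electronic energies in the gas phase. This step's reaction energy is 22.5 kcal/mol at B3LYP-D3(BJ)/def2-SVP and 16.0 kcal/mol at B3LYP-D3(BJ)/def2-TZVP: a shift of -6.5 kcal/mol. Within the class, over 350 counted steps, the median shift is -6.6 kcal/mol, with eight of ten between -7.7 kcal/mol and -6.1 kcal/mol; this step is among those counted and lies inside that span. Given a further step of the class, the reaction energy at B3LYP-D3(BJ)/def2-TZVP is estimated as the one at B3LYP-D3(BJ)/def2-SVP less 6.6 kcal/mol, usually to within 1.1 kcal/mol (how far the span above reaches from its median); what the margin covers is the shift's spread among the counted steps, not the error of either level. This step by the rule: 22.5 kcal/mol less 6.6 kcal/mol comes to 15.9 kcal/mol, against 16.0 kcal/mol at B3LYP-D3(BJ)/def2-TZVP; the difference, 0.1 kcal/mol, is inside the margin.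

How often such an estimate holds was counted on some computed cases of the class; for further cases it may hold less often.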